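`FC(F)(F)[C:4]([CH:7]=[C:9]=[O:10])=[O:6].C1CC([CH:5]=[O:2])C1>>FC(F)(F)[C:4]1=[CH:7][C:9](=[O:10])[O:2][C@H:5](C2CCC2)[O:6]1`

`Cl[C:4]([CH:7]=[C:9]=[O:10])=[O:6].C1CC([CH:5]=[O:2])C1>>Cl[C:4]1=[CH:7][C:9](=[O:10])[O:2][C@H:5](C2CCC2)[O:6]1`

The pair shown is made of two reactions of a single class: from left to right as drawn, a [4+2] cycloaddition of an alpha-oxoketene with a carbonyl compound to a 1,3-dioxin-4-one each time.

In the trifluoromethyl member and the chloro member alike, the same aldehyde stands on the left-hand side: C5 carries a hydrogen and a cyclobutane ring and is double-bonded to O2. Beside it stands an open-chain ketene. C9 is double-bonded to both O10 and C7, C7 carries a hydrogen and is singly bonded to C4, and C4 is double-bonded to O6. On the right-hand side of each reaction there is a single molecule built around a six-membered ring, which runs C4, C7, C9, O2, C5, O6 and back to C4.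

Two bonds form, and they close that ring: O6-C5 and C9-O2. Three double bonds of the left-hand side are gone. O6-C4 drops to a single bond, C7-C9 drops to a single bond, and C5-O2 drops to a single bond. C4-C7 rises to a double bond. Every pair of atoms joined on the left is still joined on the right.

One group is changed from one member to the other: C4 carries a trifluoromethyl group in the trifluoromethyl member and a chloro group in the chloro member. On the left-hand side that group sits on C4 of the open chain, directly on an atom whose bonds change. On the right-hand side it sits on C4 of the ring, with O6 and C7 as its neighbours there.

The structures of reactants and products were optimised once, at B3LYP-D3(BJ)/def2-SVP, and both levels use them; lower means further towards the negative; at 1.0 kcal/mol or less apart, two reaction energies are too close to call; right-hand side less left-hand side, taken between the separate, relaxed molecules of the two sides: that is either member's reaction energy; what is compared throughout is the electronic reaction energy in the gas phase.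

The trifluoromethyl member has a reaction energy of -32.2 kcal/mol at M06-2X/def2-TZVP, the chloro member one of -25.4 kcal/mol; the difference comes to 6.8 kcal/mol, and the lower value belongs to the trifluoromethyl member.

At ωB97M-V/def2-TZVP, -30.3 kcal/mol is computed as the reaction energy of the trifluoromethyl member, -23.5 kcal/mol as that of the chloro member; the trifluoromethyl member's reaction energy is the lower of the two, by 6.8 kcal/mol.

On paper, the chloro member's reaction forwards and the trifluoromethyl member's backwards add up to an exchange, whose energy is the chloro member's reaction energy less the trifluoromethyl member's.

On going from M06-2X/def2-TZVP to ωB97M-V/def2-TZVP the reaction energy of the trifluoromethyl member shifts by +1.9 kcal/mol, the one of the chloro member by +1.9 kcal/mol; the difference is +6.8 kcal/mol both times: unchanged to the tenth.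

In this class, where 824 pairs of 468 reactions are counted, signs aside, the median is 1.9 kcal/mol for a reaction energy's shift and 0.3 kcal/mol for a difference's change, and 0.5 kcal/mol bounds the change in eight pairs out of ten; ranking is possible at M06-2X/def2-TZVP for 567 pairs: at ωB97M-V/def2-TZVP the ranking comes out the same in 527, opposite in none, too close to call in 40; that count includes this pair.

Given a further pair from this class, no correction is applied: the difference at M06-2X/def2-TZVP is taken over at ωB97M-V/def2-TZVP, and eight times out of ten that misses by 0.5 kcal/mol or less; the ranking is kept in 527 of 567 ranked pairs; for a single reaction energy the median shift is 1.9 kcal/mol, two times the difference's 0.3 kcal/mol or more; the 0.5 kcal/mol reflects how the differences scatter, not how accurate either level is.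

In this pair the difference is the same to the tenth at both settings, within the rule's 0.5 kcal/mol; at M06-2X/def2-TZVP as at ωB97M-V/def2-TZVP, the lower reaction energy belongs to the trifluoromethyl member.

How often such an estimate holds was counted on some computed cases of the class; for further cases it may hold less often.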